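We begin with what the forecaster has on the board: the two structures, the bonds that change, the level and the medium, and no number from the calculation. Here is the step as drawn: `C[C:2]1=[N+:4]([O-:6])CCC1.C[C:8]([N+](=O)[O-])=[CH2:7]>>C[C@:2]12CCC[N:4]1[O:6][C@:8](C)([N+](=O)[O-])[CH2:7]2`. The step drawn here, read from left to right, is a 1,3-dipolar cycloaddition of a nitrone to an alkene. Partner A is `C[C:2]1=[N+:4]([O-:6])CCC1`, which bears C2, N4 and O6, and partner B is `[CH2:7]=[C:8](C)[N+](=O)[O-]`, which bears C7 and C8.

Let us read the drawing together. In partner A, C2 carries a methyl group and sits in a five-membered ring with N4. A double bond joins C2 to N4, which bears the positive formal charge, and O6 on N4 bears the negative one. In partner B, C7 is a methylene end, doubly bonded to C8, and C8 carries a methyl group and a nitro group. On the right of the arrow, C2-C7 and O6-C8 are the two new bonds. C2-N4 drops to a single bond, and so does C7-C8. A new five-membered ring closes through C2, C7, C8, O6 and N4, and it shares the C2-N4 edge with the old ring. Neither C2 nor C8 bears a hydrogen.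

Now the forecaster's reasoning. It reasoned that the nitro group would make partner B a very electron-poor alkene. The forecaster expected the main interaction to be donation from the nitrone into the alkene, best at C7 with C2 as its partner. O6 would then close onto C8. The forecaster argued that negative charge should build at C8 while the bond to C7 grew, so the carbon-oxygen bond should trail behind. The saddle point should then show a compact C2-C7 contact and a stretched O6-C8 contact. The forecaster thought that the substitution at C2 and C8 would push the barrier up. It reasoned that the nitro group would keep the electronic part in check, and that the cost of ordering two molecules from the complex would add to it. The forecaster concluded that the transition state would be central overall, since one bond should be advanced and the other just begun and charge separation should peak midway.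

Now the calculation. The optimised saddle point has C2-C7 measuring 2.04 Å at the transition state. The forecast of 2.15 Å for C2-C7 proved 0.11 Å too long, which counts as a hit. Across the forming ring we have O6-C8 measuring 2.16 Å. The forecast of 2.60 Å for O6-C8 proved 0.44 Å too long. Down at the product, the same two bonds end with C2-C7 measuring 1.55 Å at the product end of the path and O6-C8 measuring 1.37 Å.

Lengths are one yardstick, and we want a second. Bond orders are Wiberg bond orders in the IAO basis and charges are IAO charges, at B3LYP-D3(BJ)/def2-SVP. The saddle point carries a bond order of 0.49 for C2-C7 at the transition state and a bond order of 0.30 for O6-C8. In the old framework we have a bond order of 1.23 for C2-N4, a bond order of 1.40 for C7-C8 and a bond order of 1.27 for N4-O6. C2-C7 stands at 50% of its change in bond order, and O6-C8 stands at 29% of its change in bond order. On average the two forming bonds stand at 40% of their change in bond order, with a synchronicity of 0.75 at the transition state. As for the sequence, along the path C2-C7 changes before O6-C8. The path has a single stage. The blind forecast that the transition state would be central does not hold: this is an early transition state.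

That leaves the energies. Energies are given in free energy (low modes after Grimme, 1 M) at PBE0-D3(BJ)/def2-TZVP//B3LYP-D3(BJ)/def2-SVP in the gas phase and a barrier is counted from the complex of the two partners, unless something else is named. The transition state computed for this step is the exo one; the endo one lies lower in energy. For the step from end to end, we write a reaction energy of -16.5 kcal/mol at PBE0-D3(BJ)/def2-TZVP//B3LYP-D3(BJ)/def2-SVP in the gas phase, in free energy (low modes after Grimme, 1 M), between the minima at the two ends of the path. And how high is the climb? With the saddle point and the minima on both sides kept as optimised at B3LYP-D3(BJ)/def2-SVP, the barrier in free energy (low modes after Grimme, 1 M) above the complex of the two partners in the gas phase comes to 20.2 kcal/mol at B3LYP-D3(BJ)/def2-SVP, 19.7 kcal/mol at B3LYP-D3(BJ)/6-31G(d), 22.8 kcal/mol at B3LYP-D3(BJ)/def2-TZVP, 21.7 kcal/mol at M06-2X/6-31G(d) and 19.6 kcal/mol at PBE0-D3(BJ)/def2-TZVP. The blind forecast of 22.0 kcal/mol for the barrier in free energy (low modes after Grimme, 1 M) above the complex of the two partners at PBE0-D3(BJ)/def2-TZVP//B3LYP-D3(BJ)/def2-SVP in the gas phase proved 2.4 kcal/mol too high.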